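`C[C:5]1=[CH:1][C@@H:4](C2OCCO2)[O:7]1>>C[C:5](/[CH:1]=[CH:4]\C1OCCO1)=[O:7]`

`C[C:5]1=[CH:1][C@@H:4](F)[O:7]1>>C[C:5](/[CH:1]=[CH:4]\F)=[O:7]`

Each of the two reactions drawn here, read from left to right, is a four-electron ring opening of a 2H-oxete.

The one change between the two structures sits on C4: the 1,3-dioxolan-2-yl member carries a 1,3-dioxolan-2-yl group there, the fluoro member a fluorine atom. Each molecule is a four-membered ring of three carbons and one oxygen, running C5, C1, C4, O7 and back to C5. C5 carries a methyl group and is joined to C1 by the ring double bond. C1 carries one hydrogen. C4 carries one hydrogen besides the changed group, and it is bonded to the ring oxygen O7. In both members O7-C4 breaks, which opens the ring. O7-C5 rises to a double bond, C1-C4 rises to a double bond, and C5-C1 drops to a single bond. The changed group stands directly on C4, an atom that loses its bond to oxygen. In the 1,3-dioxolan-2-yl member the group is a five-membered ring with two oxygens, attached through the carbon between them, and none of its own bonds changes. Each product is an open-chain methyl ketone with O7 as its carbonyl oxygen and a cis double bond between C1 and C4; C4 bears the fluorine atom in one product and the 1,3-dioxolan-2-yl group in the other.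

Gaps of 1.0 kcal/mol or less are left uncalled; both members' barriers are counted from the reactant at its lowest located minimum; no structure is optimised anew for either level: the geometries are those of B3LYP-D3(BJ)/def2-SVP; all barriers here are electronic energies in the gas phase.

For the 1,3-dioxolan-2-yl member the barrier at M06-2X/def2-TZVP is 34.0 kcal/mol, for the fluoro member it is 37.4 kcal/mol: the 1,3-dioxolan-2-yl member has the lower one, by 3.4 kcal/mol.

The 1,3-dioxolan-2-yl member comes to a barrier of 31.1 kcal/mol at ωB97M-V/def2-TZVP, the fluoro member to one of 34.0 kcal/mol: the two lie 2.9 kcal/mol apart, and the 1,3-dioxolan-2-yl member has the lower barrier.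

The 1,3-dioxolan-2-yl member's barrier moves by -2.9 kcal/mol from M06-2X/def2-TZVP to ωB97M-V/def2-TZVP, the fluoro member's by -3.4 kcal/mol: the gap (the fluoro member's barrier less the 1,3-dioxolan-2-yl member's) goes from +3.4 kcal/mol to +2.9 kcal/mol and so moves by 0.5 kcal/mol.

With 368 pairs of 264 reactions of this class counted, the sizes of the moves have these medians: 2.6 kcal/mol for a barrier, 0.2 kcal/mol for a gap; for eight of ten gaps the move is 0.4 kcal/mol or less; the order that is called at M06-2X/def2-TZVP, in 296 pairs, stands at ωB97M-V/def2-TZVP in 288, is turned round in none and is too close to call in 8; the count holds this pair too.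

With a further pair of the class in view, the gap at ωB97M-V/def2-TZVP is estimated as the gap at M06-2X/def2-TZVP, plus or minus 0.4 kcal/mol in eight cases of ten; a barrier by itself moves by 2.6 kcal/mol in the median, at least twice as far as a gap (0.2 kcal/mol); these numbers are on the change of level alone, not on how true either level is.

This pair's own move of the gap, 0.5 kcal/mol, lies beyond the 0.4 kcal/mol of eight in ten; the 1,3-dioxolan-2-yl member has the lower barrier at M06-2X/def2-TZVP and at ωB97M-V/def2-TZVP alike: the order holds.

How often such an estimate holds was counted on some computed cases of the class; for further cases it may hold less often.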